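The question is which bonds change between the labelled atoms in the step `O=C1CC[N+:9](=[CH2:1])[N-:3]1.C/[CH:6]=[CH:4]/CO>>C[C@H:6]1[N:3]2C(=O)CC[N:9]2[CH2:1][C@@H:4]1CO`, and how high its barrier is. The left-hand molecule is a five-membered ring of two adjacent nitrogens, a carbonyl carbon and two methylene carbons. N9 carries the positive formal charge and a double bond to the exocyclic methylene carbon C1; N3 carries the negative formal charge and is bonded to the carbonyl carbon. In the alkene, C6 bears a methyl group and C4 a hydroxymethyl group, each beside one hydrogen, and the two groups are drawn trans across the double bond. As drawn, from left to right, this step is a 1,3-dipolar cycloaddition of an azomethine imine to an alkene. Two bonds form: C1-C4 joins the methylene end to the carbon with the hydroxymethyl group, and N3-C6 joins the negatively charged nitrogen to the carbon with the methyl group. C1-N9 drops to a single bond, and C4-C6 drops to a single bond. The product holds a new five-membered ring of N3, N9, C1, C4 and C6, which shares both nitrogens with the old ring, and neither nitrogen carries a formal charge any more. The two barriers are taken from the separated molecules; one level serves throughout, B3LYP-D3(BJ)/def2-SVP in the gas phase, for geometries and harmonic frequencies too; in this class two molecules meet at the saddle point. The energy that vibrations keep at absolute zero, the zero-point energy, differs between starting point and saddle point: that difference is added to the electronic barrier. This step's barrier goes from 3.2 kcal/mol in electronic energy to 4.9 kcal/mol with zero-point energy: by +1.7 kcal/mol. Over 339 counted steps of the class: a median correction of +1.6 kcal/mol, +1.2 kcal/mol to +1.8 kcal/mol for four in five; this step's correction lies inside that range. On a further step of the class add 1.6 kcal/mol to the electronic barrier and keep a margin of 0.4 kcal/mol: that held in at least four of five counted steps. 3.2 kcal/mol plus 1.6 kcal/mol makes 4.8 kcal/mol; computed: 4.9 kcal/mol; the gap, 0.1 kcal/mol, lies inside the margin.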